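`CN(C)C(=O)[C@:4]1(C)[CH2:9][O:5][C:2]1=O`

Which bonds among C4, C2, C9 and O5 have to be made and broken in `CN(C)C(=O)[C@:4]1(C)[CH2:9][O:5][C:2]1=O>>CN(C)C(=O)[C:4](C)=[C:2]=O.[CH2:9]=[O:5]`?

As drawn, from left to right, this step is a [2+2] cycloreversion of a beta-lactone to a ketene and a carbonyl compound.

What is the molecule on the left? The reactant `CN(C)C(=O)[C@:4]1(C)[CH2:9][O:5][C:2]1=O` has a four-membered ring of C4, C9, O5 and C2, joined by single bonds. C2 is a carbonyl carbon whose oxygen stands outside the ring, O5 is the ring oxygen, and C9 is a methylene carbon. C4 is a stereocentre and carries a methyl group and a dimethylamide group.

What stands on the right? There are two molecules: the ketene `C[C:4](=[C:2]=O)C(=O)N(C)C` contains C4 and C2, and formaldehyde `[CH2:9]=[O:5]` contains C9 and O5.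

Which bonds are gone? C4-C9 breaks and O5-C2 breaks. These two bonds lie opposite each other in the ring.

Which bonds are new? No pair of atoms is newly joined. The new bonds are second bonds between atoms already linked: C4-C2 rises to a double bond, and C9-O5 rises to a double bond. On the product side C2 has double bonds to C4 and to its own oxygen, and C4 is a stereocentre no longer.

Throughout this class one molecule becomes two; geometries, harmonic frequencies and energies are all computed at B3LYP-D3(BJ)/def2-SVP in the gas phase; both reaction energies are taken between the separate, relaxed molecules of the two sides, the reactant side's energy being taken off the product side's; free energies are for ideal gases at 298.15 K, each species at 1 atm. This step has an electronic reaction energy of 35.5 kcal/mol; in free energy it stands at 17.3 kcal/mol: a correction of -18.2 kcal/mol. By itself the entropy term is -14.3 kcal/mol: each of the two products has translation and rotation of its own, where the one reactant had a single share; zero-point energy and thermal enthalpy make up the other -3.9 kcal/mol of the correction. Over all 8,144 computed steps in which one molecule becomes two, whatever their class, none larger than 24 non-hydrogen atoms, the middle one of the corrections is -15.1 kcal/mol; four in five stay between -17.1 kcal/mol and -13.3 kcal/mol; a step of an unknown class can go by this: take 15.1 kcal/mol off its electronic reaction energy, give or take 2.0 kcal/mol. That margin comes from the steps counted, most of which lose a small molecule, and does not hold for every class: many steps that split a molecule take off about 18 kcal/mol. Within the class, over 167 counted steps, the correction has its median at -17.5 kcal/mol; -18.4 kcal/mol to -16.9 kcal/mol holds four of five; this step's own correction lies inside that range. Knowing the class sharpens the estimate: take 17.5 kcal/mol off the electronic reaction energy of a further step to reach the one in free energy, margin 0.9 kcal/mol, as far as that range reaches from the median; such a margin covers the correction alone and says nothing of how accurate either reaction energy is. On this step the coarser rule gives 20.4 kcal/mol against 17.3 kcal/mol computed: 3.1 kcal/mol apart, outside the coarser rule's margin of 2.0 kcal/mol. Worked with the class's median, 35.5 kcal/mol less 17.5 kcal/mol comes to 18.0 kcal/mol, 0.7 kcal/mol from the computed 17.3 kcal/mol, inside the class's margin of 0.9 kcal/mol; of the two the class's rule lands nearer.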